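I look at the drawn structures and nothing else for now. `CC[C:1]#[N+:9][O-:6]` is a chain of three reacting atoms: C1, N9 and O6. C1 carries an ethyl group. N9 holds the formal plus charge and O6 the formal minus charge. `C[C:3]1=[CH:2]CCC1=O` is a ring of five atoms with a ketone group in it. Its double bond joins C3 and C2. C3 carries the methyl group and is bonded directly to the carbonyl carbon. C2 carries a hydrogen and is bonded to a ring methylene. The two ends of that double bond bear different groups, and the two ends of the three-atom chain are different atoms.

That gives me a fork, with two possible pairings. On path 1, C1-C3 forms and O6-C2 forms: `CC[C:1]#[N+:9][O-:6].C[C:3]1=[CH:2]CCC1=O>>CC[C:1]1=[N:9][O:6][C@H:2]2CCC(=O)[C@@:3]12C`. C3 ends up with four carbon neighbours: the methyl carbon, the carbonyl carbon, C2 and C1. C2 ends up bonded to O6. On path 2, C1-C2 forms and O6-C3 forms: `CC[C:1]#[N+:9][O-:6].C[C:3]1=[CH:2]CCC1=O>>CC[C:1]1=[N:9][O:6][C@@:3]2(C)C(=O)CC[C@@H:2]12`. Here C3 ends up bonded to O6, beside its methyl group and the carbonyl carbon, and C2 ends up bonded to C1. The rest is shared. Each product holds a new ring of five atoms made of C1, N9, O6, C2 and C3. C1-N9 is drawn triple in the starting molecule and double in each product. The double bond of the starting ring drops to a single bond.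

Three things are open. How far has each new bond come at each transition state? How high is each barrier? What tells the two transition states apart?

I begin with the bonds. At the transition state of each path the reacting atoms form a ring of five atoms. The bond orders are of Wiberg's kind, in the IAO basis, at B3LYP-D3(BJ)/def2-SVP. I take path 1 now. C1-C3 has covered 29% of the way to its product bond order at the transition state of path 1, and O6-C2 has covered 31% of the way to its product bond order. Path 2 is next, with the partners swapped. C1-C2 has covered 33% of the way to its product bond order at the transition state of path 2, and O6-C3 has covered 19% of the way to its product bond order.

Now the heights of the two saddle points. I fix the terms here: what follows is electronic energy at ωB97M-V/def2-TZVP on geometries from B3LYP-D3(BJ)/def2-SVP in the gas phase wherever nothing else is named, with each barrier counted from the separated molecules. With both paths traced, I set their barriers side by side: from path 2 to path 1 the barrier in electronic energy above the separated molecules at ωB97M-V/def2-TZVP//B3LYP-D3(BJ)/def2-SVP in the gas phase goes down by 3.1 kcal/mol, from 14.2 kcal/mol to 11.1 kcal/mol. In the calculation, path 1 is favoured over path 2, of the paths computed.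

What sets the two saddle points apart? I ask how evenly the two new bonds share the change. The synchronicity at the transition state of path 1, 0.97, is larger than that at the transition state of path 2, 0.72. Within path 1, I ask which new bond has come further. O6-C2 and C1-C3 are about equally far along at the transition state of path 1. How far along is each saddle point as a whole? The mean share of their change in bond order that the two forming bonds have made at the transition state of path 2, 26%, and that at the transition state of path 1, 30%, are about the same. I place that beside the position on the path: the transition state is early in both paths.

Next I turn to the two products. The reaction energy in electronic energy between the separate, relaxed molecules of the two sides at ωB97M-V/def2-TZVP//B3LYP-D3(BJ)/def2-SVP in the gas phase on path 1, -44.8 kcal/mol, is lower than that on path 2, -42.9 kcal/mol. And what do the barriers look like from the geometry calculation itself? The barrier in electronic energy above the separated molecules at B3LYP-D3(BJ)/def2-SVP in the gas phase on path 1, 6.7 kcal/mol, is lower than that on path 2, 8.7 kcal/mol.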